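`[O:7]=[C:5]([c:3]1[cH:2]c2nccc(n2n1)-c1cc2c(cc1)cccc2)[N:6]1[CH2:1]CN2CCC[C@H]2[CH2:4]1`

Start with the rings: a naphthalene hangs by a single bond from a pyrimidine, and that pyrimidine shares an edge with a pyrazole, a ring nitrogen sitting at the junction. The pyrazole carbon C3 carries the carbonyl carbon C5, and C5 is bonded to N6 of a piperazine, which in turn shares an edge with a pyrrolidine. Here is the whole thing: `[O:7]=[C:5]([c:3]1[cH:2]c2nccc(n2n1)-c1cc2c(cc1)cccc2)[N:6]1[CH2:1]CN2CCC[C@H]2[CH2:4]1`

The moving part is C5-N6. The motion is a turn around the bond from carbon to nitrogen of a tertiary amide. Besides N6, C5 holds O7 and C3. N6 holds C1 and C4, both methylene carbons of the piperazine, and their neighbours differ: C4 is bonded to the stereocentre carbon at the ring fusion, while C1 is bonded to a methylene carbon that leads on to the ring nitrogen of the pyrrolidine. The drawing is the same for start and end, and only these labels tell the forms apart. Behind both geometries and energies stands a neural network potential, OrbMol v2.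

The drawing leaves plenty open, and I want to keep these questions in front of me. Which ring carbon sits by O7 at each end of the turn? How do C1 and C4 get past O7? Does the axis stretch on the way up? Does N6 keep its shape, or does it fold? Does the carbonyl bond change? Does the pyrazole stay put relative to the carbonyl? What does the climb cost, and do start and end sit level?

Take the positions around the axis first. At the start C1 stands on the side of O7, and at the end C4 does. The dihedral angle O7-C5-N6-C1 goes from about 5° at the start to 65° at the saddle point and to about 170° at the end. The dihedral angle O7-C5-N6-C4 moves from about -160° at the start to -60° in the transition state and to about -15° at the end. At the transition state both groups on N6 lean toward O7, one on each face of the carbonyl plane.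

Now the bonds and the nitrogen. C5-N6 moves from 1.36 Å at the start to 1.43 Å at the transition state and to 1.36 Å at the end. At the start the angle sum at N6 is 359°, at the saddle point about 335°, at the end 360°. At the saddle point C5-O7 is 1.21 Å; it is 1.22 Å at the start and 1.22 Å at the end. OrbMol v2 imitates ωB97M-V with def2-TZVPD.

Next, look at the other side of the carbonyl, toward the pyrazole. C5-C3 turns as well on the way. The tilt about C5-C3, counted from flat, is about 35° at the start, about 5° at the transition state and about 50° at the end.

Last come the energies. Gas-phase electronic energy is meant, counted from the starting form. The turn costs a barrier of 15.4 kcal/mol. The barrier rests on one initial conformer. The end lies at 0.7 kcal/mol against the start, which counts as level. Only one of the two ways over the top was calculated.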